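What sits on or next to the reacting atoms? The reaction as drawn holds the answer: `[N-:3]=[N+:9]=[O:6].COC(=O)[C:8](NC(C)=O)=[CH2:2]>>COC(=O)[C@:8]1(NC(C)=O)[O:6][N:9]=[N:3][CH2:2]1`. The step drawn here, read from left to right, is a 1,3-dipolar cycloaddition of nitrous oxide to an alkene.

Which groups does the alkene carry? Its double bond joins C8 to C2, and the two ends are drawn very differently. C8 bears a methyl ester group, attached through the carbonyl carbon, and an acetamido group, attached through its nitrogen. That leaves C8 with no hydrogen. C2 is a methylene end with two hydrogens and no other group.

What does the other molecule bring? Nitrous oxide is a chain of three atoms, with N9 between N3 and O6. No group sits on any of them. N3 carries a formal negative charge and N9 a formal positive charge. N3-N9 and O6-N9 are both drawn as double bonds. The two ends of the chain are N3 and O6, and these are the atoms that reach the alkene.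

Which end meets which carbon? O6 meets C8, the carbon with the ester and acetamido groups, and O6-C8 forms. N3 meets C2, the methylene end, and N3-C2 forms. These are the two new bonds.

What happens to the bonds already there? O6-N9 drops to a single bond, and C8-C2 drops to a single bond. N3-N9 is drawn as a double bond on both sides of the arrow.

What is new in the product? A ring of C8, O6, N9, N3 and C2 now stands where there were two open molecules, and it carries no formal charge. C8 now bears O6 beside its two groups.

B3LYP-D3(BJ)/def2-SVP, gas phase, for energies, geometries and harmonic frequencies alike; in this class two molecules meet at the saddle point, and both barriers count from the separated molecules. The energy that vibrations keep at absolute zero, the zero-point energy, differs between starting point and saddle point: that difference is added. 21.2 kcal/mol in electronic energy, 21.9 kcal/mol with zero-point energy: a correction of +0.7 kcal/mol. In the 76 reactions counted for this class the median correction is +0.8 kcal/mol, four in five from +0.5 kcal/mol to +1.1 kcal/mol. Adding 0.8 kcal/mol to the electronic barrier of each of these reactions gave the one with zero-point energy to within 0.3 kcal/mol in at least four cases in five: the margin to keep. 21.2 kcal/mol plus 0.8 kcal/mol makes 22.0 kcal/mol; computed: 21.9 kcal/mol; the gap, 0.1 kcal/mol, lies inside the margin. On the same geometries the more reliable ωB97M-V/def2-TZVP gives this step an electronic barrier of 28.3 kcal/mol.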